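Notes to self, starting with what hangs on the reacting atoms as drawn: `C1CC1[C:8]([CH:3]=[C:9]=[O:2])=[O:5].CO[C:1]#[CH:4]>>CO[c:1]1[o:5][c:8](C2CC2)[cH:3][c:9](=[O:2])[cH:4]1`. The left side holds two molecules. In the alpha-oxoketene, C8 is a carbonyl carbon: it carries O5 by a double bond, a cyclopropyl group by a single bond, and C3 by a single bond. C3 carries one hydrogen and stands between C8 and the ketene carbon C9. C9 has no substituent of its own, only C3 on one side and O2 on the other, each joined by a double bond. In the alkyne, C1 carries a methoxy group and C4 carries one hydrogen, so the two ends of the triple bond differ. The cyclopropyl group therefore sits directly on C8, next to O5, and the methoxy group sits directly on C1. Neither group changes a bond of its own as drawn.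

The step drawn here, read from left to right, is a [4+2] cycloaddition of an alpha-oxoketene with an alkyne to a 4H-pyran-4-one.

Now the bonds, atom by atom. Two bonds form. O5-C1 is a new bond, joining the carbonyl oxygen of the ketene to the alkyne carbon with the methoxy group. C9-C4 is the other new bond, joining the ketene carbon to the alkyne carbon with the hydrogen. So the two ends of the alkyne attach to the two ends of the chain O5, C8, C3, C9. Going round the product from C1 gives O5, C8, C3, C9, C4 and back to C1: a ring of six atoms, five carbons and one oxygen. Nothing breaks outright; the remaining changes are changes of order. Writing the ring with localised bonds, O5-C8 drops to a single bond, and O5 becomes the ring oxygen, bonded to both C8 and C1. C8-C3 gains double-bond character. C3-C9 drops to a single bond. C1-C4 goes from triple to double. O2 is drawn on C9 by a double bond on both sides, and in the product it is the carbonyl oxygen on the ring. The product keeps the methoxy group on C1 and the cyclopropyl group on C8, so these two carbons flank O5. C3 and C4 each keep their one hydrogen and flank C9, which stands across the ring from O5.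

At B3LYP-D3(BJ)/def2-SVP in the gas phase: electronic energies, counted from the complex of the two partners; a bond's progress is the share made of its change in Wiberg bond order between the path's two ends. The barrier comes to 11.0 kcal/mol, the reaction energy to -64.4 kcal/mol. The saddle point in numbers: O5-C1 2.66 Å (bond order 0.02) and C9-C4 2.10 Å (bond order 0.31). The 286 steps of its class, computed alike, have a median of 24% for how far the two forming bonds have come at the saddle point, and eight of ten lie between 15% and 27%; here it is 15% on the mean: this step lies at the lower edge of that span, within a point of its end. Of these steps the half with a reaction energy of -58.4 kcal/mol or under has its saddle points at a median of 23%, the other half at 25%: in this class the bonds have come less far at the saddle points of the more downhill steps; this step is of the more downhill half. Three classes computed alike, in the order of their median reaction energies, each with that median and with the median of how far the bonds have come at its saddle points: this step's own class, 286 steps: -58.4 kcal/mol, 24%; 165 steps of the kind a [3,3]-sigmatropic rearrangement of an allylic cyanate or thiocyanate to an isocyanate or isothiocyanate: -29.7 kcal/mol, 38%; 193 steps of the kind a loss of carbon monoxide from a pyrrole-2,3-dione to an imidoylketene: +37.8 kcal/mol, 74%. In 0 of every 100 steps of this step's class the bond that stands in O5-C1's place is further along at the saddle point than the one in C9-C4's, in 66 the other way round; in 34 the two are level or no call can be made; in this step C9-C4 is the further along. Eight of ten or more of the steps of this step's class keep within 9 points of its median; allow for as much on a next step of the class; less far the more downhill that next step is. At the more reliable ωB97M-V/def2-TZVP the median reaction energy for the loss of carbon monoxide from a pyrrole-2,3-dione to an imidoylketene would be about +29 kcal/mol in place of +37.8 kcal/mol.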